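A: Start from the drawn structure, `C[c:3]1[c:6](N)[c:7](O)[nH][cH:9]1`. It is a five-membered ring with one nitrogen. C3 bears a methyl group, C6 an amino group, C7 a hydroxy group, and C9 carries only a hydrogen. C7 and C9 are the two carbons attached to the ring nitrogen.

B: And the product?

A: `C[C:3]1=[C:6](N)[C:7]2(O)N[CH:9]12`. The new bond is C7-C9, which forms across the ring. C7, C9 and the nitrogen then make a three-membered ring, and C3, C6, C7 and C9 make a four-membered ring fused to it along that bond.

B: What happens to the other ring bonds as drawn?

A: C6-C3 rises to a double bond, and C3-C9 drops to a single bond. C7 ends with four single bonds: to C6, to C9, to the nitrogen and to the hydroxy oxygen. C9 keeps its hydrogen.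

B: So one bond forms and none breaks. How high is the barrier for closing two small rings out of one, and how does the number depend on the level at which the energy is evaluated?

A: The convention comes before any energy: the level is B3LYP-D3(BJ)/def2-SVP in the gas phase and the energies are given in electronic energy, unless something else is named; a barrier is counted from the minimum at the reactant end of the path. The saddle point and both minima were optimised there, and the other two levels are single points on those structures.

B: Then give me the shifts before the barriers. What does leaving out the dispersion correction do?

A: In the calculation, going from B3LYP-D3(BJ)/def2-SVP to B3LYP/def2-SVP//B3LYP-D3(BJ)/def2-SVP, in electronic energy in the gas phase, moves the barrier, counted from the minimum at the reactant end of the path, by 0.4 kcal/mol, which counts as about the same.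

B: And the third level?

A: Here going from B3LYP-D3(BJ)/def2-SVP to M06-2X/def2-TZVP//B3LYP-D3(BJ)/def2-SVP, in electronic energy in the gas phase, lowers the barrier, counted from the minimum at the reactant end of the path, by 1.2 kcal/mol.

B: Now the barriers themselves, in the same order of levels.

A: For the closure of C7-C9, keeping the structures of the saddle point and of the minima on both sides as B3LYP-D3(BJ)/def2-SVP gave them, the barrier in electronic energy above the minimum at the reactant end of the path in the gas phase is 96.0 kcal/mol at B3LYP-D3(BJ)/def2-SVP, 95.6 kcal/mol at B3LYP/def2-SVP and 94.8 kcal/mol at M06-2X/def2-TZVP.

B: Where does the bicyclic product lie relative to the starting ring?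

A: At the geometry's own level the computation yields a reaction energy of 72.7 kcal/mol in electronic energy between the minima at the two ends of the path at B3LYP-D3(BJ)/def2-SVP in the gas phase.

B: The second level?

A: It has a reaction energy of 71.7 kcal/mol in electronic energy between the minima at the two ends of the path at B3LYP/def2-SVP//B3LYP-D3(BJ)/def2-SVP in the gas phase.

B: And the third?

A: The single points there come to a reaction energy of 67.6 kcal/mol in electronic energy between the minima at the two ends of the path at M06-2X/def2-TZVP//B3LYP-D3(BJ)/def2-SVP in the gas phase.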